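`CCC[N:6]1C[CH2:8]1`

Let us start with what stays put on the board in both reactions. We have a three-membered ring holding N6, C8 and one further methylene carbon. In both cases H8 leaves C8 and lands on N6, the atom right next door. C8-H8 breaks, N6-H8 forms, and the three reacting atoms make a ring of three at the transition state. The product as drawn carries a formal positive charge on N6 and a formal negative charge on C8, side by side in the small ring.

Now the one change. The group on N6 is propyl in `CCC[N:6]1C[CH2:8]1>>CCC[NH+:6]1C[CH-:8]1` and cyclopropyl in `C1CC1[N:6]1C[CH2:8]1>>C1CC1[NH+:6]1C[CH-:8]1`. That group sits directly on an atom that takes up a new bond, and one atom away from C8.

We write our questions down. How high is the climb for a hydrogen shift between neighbours? Does the barrier notice which group hangs on N6? How far have the two bonds come at the top, and where does the charge sit? Where does the step end in each case?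

A word on conventions as we reach for energies: unless something else is named, an energy here is an electronic energy at ωB97M-V/def2-TZVP on geometries from B3LYP-D3(BJ)/def2-SVP in the gas phase, and a barrier is counted from the minimum at the reactant end of the path. At this level the barrier for the cyclopropyl member, 67.6 kcal/mol, and that for the propyl member, 67.4 kcal/mol, are about the same.

Next we look at the transition states themselves. For what follows, bond orders are Wiberg bond orders in the IAO basis and charges are IAO charges, at B3LYP-D3(BJ)/def2-SVP. The group stands on N6. N6-H8 is the bond we ask about at once, and then C8-H8 beside it. For the propyl member the calculation gives this much: on average the two forming and breaking bonds stand at 63% of their change in bond order at the transition state of the propyl member. For the cyclopropyl member, on average the two forming and breaking bonds stand at 65% of their change in bond order at the transition state of the cyclopropyl member. On the position along the path, the transition state is late in both members. Setting the two side by side at this level, the two members are about the same in the mean share of their change in bond order that the two forming and breaking bonds have made, the charge on C8, the charge on H8, the charge on N6 and the synchronicity, all at the transition state.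

Then the far end of the path, where the charges are drawn apart on N6 and C8. Here the calculation finds that the reaction energy in electronic energy between the minima at the two ends of the path at ωB97M-V/def2-TZVP//B3LYP-D3(BJ)/def2-SVP in the gas phase for the propyl member, 50.5 kcal/mol, is lower than that for the cyclopropyl member, 53.1 kcal/mol.

We come back to the question about the group on N6 and the climb, and at this level the barrier at ωB97M-V/def2-TZVP of the propyl member and that of the cyclopropyl member lie 0.2 kcal/mol apart, which counts as about the same.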